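`O=C(Nc1nc(-c2cccc(C(F)(F)F)c2F)cs1)c1cc(Cl)[c:8]([N:1]2[CH2:6][CH2:5][CH:3]([C:2](=O)O)[CH2:4][CH2:9]2)[cH:7]c1`

The part that moves is the saturated ring C9-C4-C3-C5-C6-N1. I draw it out: `O=C(Nc1nc(-c2cccc(C(F)(F)F)c2F)cs1)c1cc(Cl)[c:8]([N:1]2[CH2:6][CH2:5][CH:3]([C:2](=O)O)[CH2:4][CH2:9]2)[cH:7]c1` I read N1 bonded to the aryl carbon C8. No bond forms or breaks: this is a piperidine ring moving out of its chair. I find a chlorine on the arene carbon beside C8, and the acid group C2 on C3, at the far end of the ring from N1. The chair is the one in which C2 on C3 is equatorial. The two minima are a chair and a twist-boat. The origin of the structures and energies is a neural network potential, OrbMol v2.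

The forecaster began from the familiar chair-to-twist-boat cost of a cyclohexane-like ring. Nitrogen N1 seemed to ease this a little, with cheap torsions around its flexible, partly flattened centre and fewer eclipsing hydrogens. The chlorine ortho to C8 was taken to turn the arene out of full conjugation, leaving N1 pyramidal with only modest overlap, and any lost overlap and any relieved clash with the hydrogens on C6 and C9 were judged to roughly cancel. The acid group C2 on C3 was thought to find a pseudo-equatorial or bowsprit-like site in the twist-boat and add little strain. A contact between the acid hydrogen and the lone pair on N1 across the ring looked poor in geometry and weak in basicity, worth minor stabilisation at best. The forecaster let a half-chair-like transition state, with eclipsing around C3-C4 or C3-C5, set the barrier, and placed both that barrier and the product slightly below the cyclohexane values.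

Now I turn to the calculation. Counting starts at the starting minimum, in gas-phase electronic energy. I find that the ring climbs an 11.2 kcal/mol barrier. The path was followed from a single starting conformer. The guess for the barrier, 9.8 kcal/mol, lay 1.4 kcal/mol too low. The end lies 5.5 kcal/mol above the start. The guess of 5.2 kcal/mol for the end minus the start was 0.3 kcal/mol too low. The potential imitates ωB97M-V in def2-TZVPD. I also note 5.7 kcal/mol for the reverse step. Next I read the geometry. The ring's puckering amplitude is 0.56 Å in the chair, 0.56 Å in the transition state and 0.77 Å in the twist-boat. At the transition state the sum of the three bond angles at N1 comes to 352°; it is about 350° in the chair and about 345° in the twist-boat. The departure from flat about C8-N1 is about 50° in the transition state. Other ways out of this chair, and the other chair, were not computed.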